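Which bonds does each way of joining `C/N=[N+](\C)[N-]C(=O)C(F)(F)F` to `C#Cc1ccco1` make, and how do the two transition states compare?

In `C/[N:6]=[N+:9](\C)[N-:4]C(=O)C(F)(F)F` three nitrogens form a chain. N6 at one end carries a methyl group. The central N9 carries a second methyl group and the formal positive charge. N4 at the other end carries the formal negative charge and the trifluoroacetyl group. In `c1coc([C:3]#[CH:5])c1` the alkyne has two carbons: C3 bears the furan ring and C5 bears a hydrogen. The two ends of the chain, N6 and N4, are the atoms that bond to the alkyne, and each alkyne carbon can take either end. This gives a fork with two branches.

Path 2 is drawn as `C/[N:6]=[N+:9](\C)[N-:4]C(=O)C(F)(F)F.c1coc([C:3]#[CH:5])c1>>C[N:6]1[N:9](C)[N:4](C(=O)C(F)(F)F)[CH:5]=[C:3]1c1ccco1`: N6-C3 forms and N4-C5 forms. Path 1 is drawn as `C/[N:6]=[N+:9](\C)[N-:4]C(=O)C(F)(F)F.c1coc([C:3]#[CH:5])c1>>C[N:6]1[N:9](C)[N:4](C(=O)C(F)(F)F)[C:3](c2ccco2)=[CH:5]1`: N6-C5 forms and N4-C3 forms. Each product has a ring of five atoms. In the product of path 2, C5 stands between N4 and C3, and the trifluoroacetyl group and the furan ring sit on ring atoms that are not bonded to each other. In the product of path 1, N4 and C3 are bonded directly, and these two groups sit on neighbouring ring atoms.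

From these structures the forecaster reasoned that the trifluoroacetyl group would make N4 the less nucleophilic end of the dipole. It reasoned that the furan ring would raise the density at C3 and leave C5 the open carbon, but it was probably mistaken about the density, which a donating furan ring raises mainly at the far carbon, C5. The forecaster argued that path 1 would press the two groups against each other and would pair N4 with the supposedly electron-rich C3. The forecaster expected that path 2 would have the lower barrier.

The level is ωB97M-V/def2-TZVP//B3LYP-D3(BJ)/def2-SVP in the gas phase, the energies are given in electronic energy and a barrier is counted from the separated molecules, unless something else is named. On the two barriers: the blind forecast that path 2 would have the lower barrier does not hold: the barrier in electronic energy above the separated molecules at ωB97M-V/def2-TZVP//B3LYP-D3(BJ)/def2-SVP in the gas phase on path 1, 12.4 kcal/mol, and that on path 2, 11.5 kcal/mol, are about the same.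

Now to the saddle points, where the reacting atoms form a ring of five atoms on both paths. The optimised structures give each new bond its own length. N4-C5 at the transition state of path 2, 2.05 Å, is shorter than N6-C3, 2.26 Å. With the pairing of atoms reversed, N4-C3 at the transition state of path 1, 2.39 Å, is longer than N6-C5, 2.01 Å.

Set side by side, the barrier in electronic energy above the separated molecules at ωB97M-V/def2-TZVP//B3LYP-D3(BJ)/def2-SVP in the gas phase of path 2 and that of path 1 lie 0.9 kcal/mol apart, which counts as about the same. Path 2 and path 1 lie too close to name a winner.

What sets the two saddle points apart? Before the charges, a convention: the charges are IAO charges and the bond orders are of Wiberg's kind, in the IAO basis, at B3LYP-D3(BJ)/def2-SVP. The transition state is early in both paths. The dipole end with the trifluoroacetyl group is the next place to look, and there the charge on N4 at the transition state of path 1, -0.27 e, is more negative than that at the transition state of path 2, -0.23 e. At the methyl-bearing end the calculation has N6 with a charge of -0.19 e at the transition state of path 2, beside N6 with a charge of -0.17 e at the transition state of path 1. On the alkyne side the optimised structure has C3 with a charge of -0.07 e at the transition state of path 2 and C5 with a charge of -0.14 e. The same two carbons appear as C3 with a charge of -0.03 e at the transition state of path 1 and C5 with a charge of -0.19 e.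

Past the saddle points come the two ring products, and for them the reaction energy in electronic energy between the separate, relaxed molecules of the two sides at ωB97M-V/def2-TZVP//B3LYP-D3(BJ)/def2-SVP in the gas phase on path 2, -63.3 kcal/mol, is lower than that on path 1, -62.1 kcal/mol. One further pair of barriers remains: the barrier in electronic energy above the separated molecules at B3LYP-D3(BJ)/def2-SVP in the gas phase on path 1, 5.0 kcal/mol, and that on path 2, 5.3 kcal/mol, are about the same.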